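Which bonds have to be made and broken in `C/[N+:1]([CH2-:5])=[CH:2]/C#N.CS(=O)(=O)/[CH:6]=[CH:9]/C>>CS(=O)(=O)[C@@H:6]1[CH2:5][N:1](C)[C@@H:2](C#N)[C@H:9]1C`: C2-C9, C5-C6, anything else? The step drawn here, read from left to right, is a 1,3-dipolar cycloaddition of an azomethine ylide to an alkene. You make two new bonds, C2-C9 and C5-C6, and you break none outright. C6-C9 drops to a single bond, and so does N1-C2.

Now, who are the partners? The ylide is a chain of three reacting atoms, C5, N1 and C2, with no net charge. N1 carries a methyl group and the formal plus charge, and it has a double bond to C2. C5 is a methylene end with the formal minus charge. C2 bears one hydrogen and a cyano group. The other partner is a methyl propenyl sulfone, drawn trans across C6-C9. C6 bears one hydrogen and a methylsulfonyl group, whose sulfur has two oxygens and a methyl group of its own. C9 bears one hydrogen and a methyl group.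

Which end meets which? You can read that off the labels: the methylene end C5 joins the sulfonyl carbon C6, and the cyano carbon C2 joins the methyl carbon C9.

And what is new in the product? It has a five-membered ring, a pyrrolidine, made of one nitrogen and four carbons. The formal charges are gone, and N1 is a neutral amine nitrogen that keeps its methyl group. C2, C6 and C9 are now stereocentres, each still holding its hydrogen and its substituent, while C5 is a ring methylene.

On geometries from B3LYP-D3(BJ)/def2-SVP throughout: electronic energies in the gas phase, with barriers from the complex of the two partners. From the separated molecules this step's barrier at B3LYP/def2-SVP reads 0.1 kcal/mol; they first bind to a complex 8.6 kcal/mol below them, and from that complex the barriers here are counted. Keep basis-set superposition in mind: with a double-zeta basis, partners that sit close use each other's basis functions, so the complex and the saddle point both come out a few kcal/mol too low relative to the separated molecules. This step's barrier is 8.7 kcal/mol at B3LYP/def2-SVP and 5.6 kcal/mol at B3LYP-D3(BJ)/def2-SVP: it moves by -3.1 kcal/mol. The class's own record, 308 steps computed alike: a median move of -2.1 kcal/mol, eight of ten from -3.2 kcal/mol to -1.3 kcal/mol: this step lies inside that span. In eight of ten or more of these steps the class's median, added to the barrier at B3LYP/def2-SVP, gave the barrier at B3LYP-D3(BJ)/def2-SVP to within 1.1 kcal/mol: on a next step of the class computed alike allow for that much. This step's own sum, 6.6 kcal/mol, misses its barrier at B3LYP-D3(BJ)/def2-SVP by 1.0 kcal/mol: within the allowance; with nothing added the two barriers lie 3.1 kcal/mol apart; this step is itself among the 308 steps counted.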